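In `[F:7][C:2][Cl:8].CC(C)C[SiH3:9]>>CC(C)C[SiH2:9][C@@H:2]([F:7])[Cl:8]` the bonds to be made are C2-Si9 and C2-H9, and the bond to be broken is Si9-H9. H9 starts on Si9 and ends on C2, which carries F7 and Cl8 on both sides of the arrow. C2 has two neighbours on the left and four on the right. Si9 keeps its alkyl chain and its two other hydrogens, and takes C2 in the place of H9. As drawn, from left to right, this step is an insertion of a singlet carbene into the Si-H bond of a hydrosilane.

The saddle point and the minima on both sides were optimised at B3LYP-D3(BJ)/def2-SVP, and every other level here is a single point on those geometries. Two questions stand open. How high is the barrier at each level, and how far does each value lie from the one at the geometry's own level?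

Start with the geometry's own level. The setting, unless another is named: electronic energy, B3LYP-D3(BJ)/def2-SVP, the gas phase, with a barrier measured from the separated molecules. What does the step have to climb, and what does it release? The calculation gives a 2.9 kcal/mol barrier at B3LYP-D3(BJ)/def2-SVP in the gas phase, in electronic energy, above the separated molecules. For the whole step, the computed value is a reaction energy of -71.6 kcal/mol at B3LYP-D3(BJ)/def2-SVP in the gas phase, in electronic energy, between the separate, relaxed molecules of the two sides.

Take the basis set next. What does B3LYP-D3(BJ)/6-31G(d) give for this saddle point? On those geometries the step has a 3.3 kcal/mol barrier at B3LYP-D3(BJ)/6-31G(d)//B3LYP-D3(BJ)/def2-SVP in the gas phase, in electronic energy, above the separated molecules. Across the whole step it yields a reaction energy of -70.7 kcal/mol at B3LYP-D3(BJ)/6-31G(d)//B3LYP-D3(BJ)/def2-SVP in the gas phase, in electronic energy, between the separate, relaxed molecules of the two sides. How far apart do the two barriers lie? From B3LYP-D3(BJ)/def2-SVP to B3LYP-D3(BJ)/6-31G(d)//B3LYP-D3(BJ)/def2-SVP the barrier, counted from the separated molecules, moves by 0.4 kcal/mol: the two values count as about the same; both barriers are in electronic energy in the gas phase.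

The next level keeps that basis set and is plain B3LYP/6-31G(d). What barrier stands there? Here the step has an 8.0 kcal/mol barrier at B3LYP/6-31G(d)//B3LYP-D3(BJ)/def2-SVP in the gas phase, in electronic energy, above the separated molecules. Its two ends are separated by a reaction energy of -66.2 kcal/mol at B3LYP/6-31G(d)//B3LYP-D3(BJ)/def2-SVP in the gas phase, in electronic energy, between the separate, relaxed molecules of the two sides. And the distance from the starting value? From B3LYP-D3(BJ)/def2-SVP to B3LYP/6-31G(d)//B3LYP-D3(BJ)/def2-SVP the barrier, counted from the separated molecules, rises by 5.1 kcal/mol; both barriers are in electronic energy in the gas phase.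

One level remains, with another functional and another basis set in its name: M06-2X/6-311+G(d,p). What does it make of the same saddle point? On the same geometries the step shows a 3.9 kcal/mol barrier at M06-2X/6-311+G(d,p)//B3LYP-D3(BJ)/def2-SVP in the gas phase, in electronic energy, above the separated molecules. For the whole step it comes to a reaction energy of -74.2 kcal/mol at M06-2X/6-311+G(d,p)//B3LYP-D3(BJ)/def2-SVP in the gas phase, in electronic energy, between the separate, relaxed molecules of the two sides. What separates this barrier from the first one? From B3LYP-D3(BJ)/def2-SVP to M06-2X/6-311+G(d,p)//B3LYP-D3(BJ)/def2-SVP the barrier, counted from the separated molecules, moves by 1.0 kcal/mol: the two values count as about the same; both barriers are in electronic energy in the gas phase.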